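The question is what happens to the barrier of a cycloaddition between a diazo compound and a terminal alkyne when the ethoxy group on the alkyne's methylene carbon is exchanged for a methoxycarbonyloxy group.

Both reactions start from the same diazo compound, `CN(C)C(=O)[CH:7]=[N+:9]=[N-:5]`, in which C7 carries a hydrogen and the dimethylamide group, and N9 stands between C7 and the terminal N5. The methoxycarbonyloxy member is drawn as `CN(C)C(=O)[CH:7]=[N+:9]=[N-:5].COC(=O)OC[C:4]#[CH:3]>>COC(=O)OC[C:4]1=[CH:3][N:5]=[N:9][C@H:7]1C(=O)N(C)C` and the ethoxy member as `CN(C)C(=O)[CH:7]=[N+:9]=[N-:5].CCOC[C:4]#[CH:3]>>CCOC[C:4]1=[CH:3][N:5]=[N:9][C@H:7]1C(=O)N(C)C`. On the alkyne, C3 carries a hydrogen and C4 carries the methylene carbon. Two bonds form, C7-C4 and N5-C3, and the product has a ring of five atoms. The varied group is bound through its oxygen to that methylene carbon, so it stands on no atom that gains a bond. Its attachment point is the carbon next to C4.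

From the structures one would expect the filled orbital of the diazo unit to meet the empty orbital of the alkyne. The forecaster reasoned that the carbonate oxygen should be more inductively withdrawing than the ether oxygen. It reasoned that this pull should lower the alkyne orbitals a little and ease bond formation at C4. The forecaster expected the effect to be strongly attenuated across the methylene carbon and the oxygen. The forecaster concluded that the two barriers would be about the same and that the methoxycarbonyloxy member would sit marginally below.

Unless something else is named, barriers are counted from the separated molecules and given in electronic energy, in the gas phase, at ωB97M-V/def2-TZVP//B3LYP-D3(BJ)/def2-SVP. Now the two barriers. The blind forecast that the two barriers would come out about the same does not hold: the barrier in electronic energy above the separated molecules at ωB97M-V/def2-TZVP//B3LYP-D3(BJ)/def2-SVP in the gas phase for the methoxycarbonyloxy member, 15.7 kcal/mol, is lower than that for the ethoxy member, 19.0 kcal/mol. The blind forecast of 0.4 kcal/mol for the gap between the two barriers in electronic energy above the separated molecules at ωB97M-V/def2-TZVP//B3LYP-D3(BJ)/def2-SVP in the gas phase came out 2.9 kcal/mol too small. In the calculation, the barrier in electronic energy above the separated molecules at ωB97M-V/def2-TZVP//B3LYP-D3(BJ)/def2-SVP in the gas phase of the methoxycarbonyloxy member lies 3.3 kcal/mol below that of the ethoxy member.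

The next place to look is the transition state of each member. The varied group stands beside C4, and the bonds to ask about are C7-C4 and N5-C3. By bond order is meant the Wiberg bond order in the IAO basis, by charge the IAO charge, at B3LYP-D3(BJ)/def2-SVP. For this pair of forming bonds, C7-C4 and N5-C3 are about equally far along at the transition state of the methoxycarbonyloxy member. Across the pair of members, the two members are about the same in the mean share of their change in bond order that the two forming bonds have made, the charge on C7, the charge on N5, the charge on C4, the charge on C3 and the synchronicity, all at the transition state. On the position along the path, the transition state is early in both members.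

Where the step ends, the reaction energy in electronic energy between the separate, relaxed molecules of the two sides at ωB97M-V/def2-TZVP//B3LYP-D3(BJ)/def2-SVP in the gas phase for the ethoxy member, -52.5 kcal/mol, is higher than that for the methoxycarbonyloxy member, -53.6 kcal/mol. One further pair of barriers closes the comparison: the barrier in electronic energy above the separated molecules at B3LYP-D3(BJ)/def2-SVP in the gas phase for the ethoxy member, 12.6 kcal/mol, is higher than that for the methoxycarbonyloxy member, 9.0 kcal/mol.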